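`COc1cccc([CH2:5][CH2:3][O:4][C:1](SC)=[S:9])c1`

H5-S9 has to be made, and H5-C5 and C3-O4 have to be broken, in the step drawn as `COc1cccc([CH2:5][CH2:3][O:4][C:1](SC)=[S:9])c1>>COc1cccc([CH:5]=[CH2:3])c1.CS[C:1](=[O:4])[SH:9]`. As drawn, from left to right, this step is a Chugaev elimination. The reactant `COc1cccc([CH2:5][CH2:3][O:4][C:1](=[S:9])SC)c1` is a xanthate ester, in which an aromatic ring carries a methoxy group and, meta to it, a two-carbon chain. C5 is the benzylic carbon of that chain and bears H5 as one of its two hydrogens. C3 is the methylene carbon at the end of the chain, and it is bonded to O4. O4 links the chain to C1, the thiocarbonyl carbon, where S9 is the doubly bonded sulfur and a methylthio group is the third substituent. At the transition state the reacting atoms form a ring of six atoms: H5, S9, C1, O4, C3 and C5. The product side holds two molecules. The first, `[CH2:3]=[CH:5]c1cccc(OC)c1`, is a styrene with the methoxy group meta to its vinyl group: C5-C3 rises to a double bond, with the aromatic ring on C5 and C3 as the terminal methylene carbon. The second, `CS[C:1](=[O:4])[SH:9]`, holds the former thiocarbonyl carbon and the methylthio group. In this molecule O4-C1 rises to a double bond and C1-S9 drops to a single bond, which leaves S9 as a thiol sulfur carrying the former H5. Both reaction energies are differences between the separate, relaxed molecules of the two sides, product side less reactant side; throughout this class one molecule becomes two; everything here is at B3LYP-D3(BJ)/def2-SVP in the gas phase, the geometries and harmonic frequencies too; each species counts as an ideal gas at 1 atm, 298.15 K. A correction of -17.8 kcal/mol leads from this step's reaction energy of 12.1 kcal/mol in electronic energy to -5.7 kcal/mol in free energy. One molecule ends as two, so vibration has turned into free motion: the entropy term alone comes to -13.3 kcal/mol; the remaining -4.5 kcal/mol of the correction comes from zero-point energy and thermal enthalpy. Whatever the class, over 8,144 computed steps in which one molecule becomes two, the largest with 24 non-hydrogen atoms, around a median of -15.1 kcal/mol, four in five of the corrections lie from -17.1 kcal/mol to -13.3 kcal/mol; without a class to go by, the estimate is the electronic reaction energy less 15.1 kcal/mol, give or take 2.0 kcal/mol. That margin comes from the steps counted, most of which lose a small molecule, and does not hold for every class: many steps that split a molecule take off about 18 kcal/mol. For the 152 steps counted in this class alone the correction has a median of -18.1 kcal/mol and spans -19.3 kcal/mol to -17.2 kcal/mol in four cases of five; this step lies inside that range. For a further step of the class: take 18.1 kcal/mol off its electronic reaction energy to obtain the one in free energy; margin 1.2 kcal/mol, that range's farthest reach from its median; such a margin covers the correction alone and says nothing of how accurate either reaction energy is. On this step, by the count of molecules alone, 12.1 kcal/mol less 15.1 kcal/mol gives -3.0 kcal/mol, 2.7 kcal/mol from the computed -5.7 kcal/mol: outside the count's margin of 2.0 kcal/mol. The class's rule on this step: 12.1 kcal/mol less 18.1 kcal/mol gives -6.0 kcal/mol, 0.3 kcal/mol from the computed -5.7 kcal/mol, inside the class's margin of 1.2 kcal/mol; here the class's rule comes nearer.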